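`CC(=O)OCC[CH2:6][C:3](=O)[CH:9]=[N+:5]=[N-:2]`

As drawn, C3 is a ketone carbon: it carries a doubly bonded oxygen and stands between the methylene carbon C6 and C9. C9 bears one hydrogen and the diazo group, N5 and N2, with a formal positive charge on N5 and a formal negative charge on N2. The left side is the single molecule `CC(=O)OCC[CH2:6][C:3](=O)[CH:9]=[N+:5]=[N-:2]`, a diazo ketone whose chain of three methylene carbons, C6 among them, ends at the oxygen of an acetate ester. The right side holds two molecules, the ketene `CC(=O)OCC[CH2:6][CH:9]=[C:3]=O` and dinitrogen `[N:5]#[N:2]`. The step drawn here, read from left to right, is a Wolff rearrangement.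

On the product side, C6-C9 is the new bond. C6-C3 is gone, as C6 passes from C3 to C9. C9-N5 is gone as well, and N5 and N2 leave as a neutral molecule held by a triple bond, where the diazo group draws them with a double bond. C3-C9 rises to a double bond. In the ketene, C3 has two neighbours, its oxygen and C9, each doubly bonded, and C9 carries C6 and its hydrogen.

By reaction energy is meant the difference between the separate, relaxed molecules of the two sides; both levels are run on one set of geometries, from B3LYP-D3(BJ)/def2-SVP; all energies are electronic energies in the gas phase. This step's reaction energy reads -31.0 kcal/mol at M06-2X/def2-TZVP and -32.3 kcal/mol at ωB97M-V/def2-TZVP; the shift is -1.3 kcal/mol. For this class (110 counted steps), the shift has a median of -1.4 kcal/mol, eight of ten from -1.6 kcal/mol to -1.2 kcal/mol; this step is among those counted and lies inside that span. On a further step of the class, the reaction energy at ωB97M-V/def2-TZVP is estimated as the one at M06-2X/def2-TZVP less 1.4 kcal/mol; the margin is 0.2 kcal/mol, as far as that span reaches from the median; such a margin covers the move from one level to the other and says nothing of the error left at the second. This step by the rule: -31.0 kcal/mol less 1.4 kcal/mol comes to -32.4 kcal/mol; the value computed at ωB97M-V/def2-TZVP is -32.3 kcal/mol; the difference, 0.1 kcal/mol, is inside the margin.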